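Question: how far along its path does the saddle point of this step lie, how does that go with the reaction energy inside the class and from class to class, and does this step go with its class? At the reactant end of the path, before any bond has started to change, the molecule is a bicyclic lactone with all its ring bonds in place. The reaction as drawn is `COC(=O)[C:6]1=[CH:5][C@H:8]2C[C@@H](C(F)(F)F)[C@@H:9]1[O:3][C:2]2=O>>COC(=O)[C:6]1=[CH:9][C@H](C(F)(F)F)C[CH:8]=[CH:5]1.O=[C:2]=[O:3]`. The step drawn here, read from left to right, is a retro-Diels-Alder loss of carbon dioxide from the bicyclic adduct of a 2-pyrone and an alkene.

Six carbon atoms make up the carbocycle of the reactant. Going round it, one meets C6, C5, C8, an unlabelled methylene carbon, an unlabelled carbon with the trifluoromethyl group, C9, and C6 again. C5 and C6 share the double bond of this ring. C6 bears the methyl ester group, and C5 bears a hydrogen. C8 and C9 are the bridgehead carbons, each with one hydrogen. The lactone bridge joins them: C9 is bonded to O3, O3 to the carbonyl carbon C2, and C2 to C8. The trifluoromethyl group stands on the ring carbon bonded to C9, and the methylene carbon is the ring neighbour of C8. The ester group stands on C6, which is bonded to both C5 and C9.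

Two bonds break, C8-C2 and C9-O3. The atoms C2 and O3 leave with the carbonyl oxygen as carbon dioxide, `O=[C:2]=[O:3]`, and O3-C2 rises to a double bond. In the ring, C8-C5 rises to a double bond, C6-C9 rises to a double bond, and C5-C6 drops to a single bond. What remains is the diene `COC(=O)[C:6]1=[CH:9][C@H](C(F)(F)F)C[CH:8]=[CH:5]1`, with the ester group still on C6 and a hydrogen still on each of C5, C8 and C9. C8 and C9 are stereocentres in the reactant and are alkene carbons in the product. The carbon with the trifluoromethyl group is a stereocentre on both sides.

How far a bond has come means the share that it has made of its change in Wiberg bond order between the path's two ends; energies are electronic, at B3LYP-D3(BJ)/def2-SVP, in the gas phase, counted from the minimum at the reactant end of the path. 33.2 kcal/mol is the barrier, -7.9 kcal/mol the reaction energy. The saddle point has C8-C2 at 1.83 Å (bond order 0.55) and C9-O3 at 2.13 Å (bond order 0.29). There the two breaking bonds have come 55% of their way on the mean; in its class, 246 steps computed alike, the median is 54% and eight of ten lie between 53% and 55%: this step lies at the upper edge of that span, within a point of its end. Up to a reaction energy of -9.5 kcal/mol, their median, these steps make up the more downhill half, with saddle points at a median of 54%; the other half at 54%: within a point of each other: in this class the two halves do not part; this step is of the less downhill half. Three classes, computed alike and ordered by their median reaction energies, each with that median and, behind it, the median of how far the bonds have come at its saddle points: a hydride shift from boron to carbon in the Lewis adduct of a borane and a carbonyl compound, 238 steps: -37.7 kcal/mol, 9%; this step's class, 246 steps: -9.5 kcal/mol, 54%; a retro-hetero-Diels-Alder loss of sulfur dioxide from a sultine to a diene, 276 steps: +7.3 kcal/mol, 55%. In 0 of every 100 steps of this step's class the bond that stands in C8-C2's place is further along at the saddle point than the one in C9-O3's, in 100 the other way round; in 0 the two are level or no call can be made; in this step C9-O3 is the further along. In this step's class the bonds have come within one point of the class's median in eight of ten or more of the steps: so much to allow for on a next step of the class.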